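Student: What happens when this ring gives up its sulfur dioxide?

Tutor: Start with the bonds that change, and take your time over the drawing. In `COC(=O)[C:1]1=[CH:10][CH:3]=[C:6](C)[CH2:5][S:4](=O)(=O)[CH2:9]1>>COC(=O)[C:1](/[CH:10]=[CH:3]\[C:6](C)=[CH2:5])=[CH2:9].O=[S:4]=O`, two bonds must break, C5-S4 and C9-S4, and nothing new joins two atoms that were apart. Walk round the ring and you meet seven atoms: C1, C10, C3, C6, C5, S4 and C9. The ester group stands on C1 and the methyl group on C6, while S4 carries its two oxygen atoms. C9 is joined to C1 and C5 to C6, so each carbon that parts from S4 keeps one carbon neighbour. As drawn, C5-C6, C3-C10 and C1-C9 each rises to a double bond, and C6-C3 and C10-C1 each drops to a single bond. On the right-hand side stand the open chain `[CH2:5]=[C:6](C)/[CH:3]=[CH:10]\[C:1](=[CH2:9])C(=O)OC`, with C5 and C9 as its two methylene ends, and the small molecule `O=[S:4]=O`, which is S4 with its two oxygen atoms. The step drawn here, read from left to right, is a cheletropic loss of sulfur dioxide from a 2,7-dihydrothiepine 1,1-dioxide to a hexa-1,3,5-triene whose middle double bond is cis along the chain.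

The drawing tells you what changes. It leaves open how high the path climbs, where its summit lies, and how the two bonds to S4 share the work between them. We need the calculation for those, so here are its terms. For everything below, the setting, unless another is named: electronic energy, B3LYP-D3(BJ)/def2-SVP, the gas phase; a barrier is measured from the minimum at the reactant end of the path. Likewise, charges are IAO charges and bond orders are Wiberg bond orders in the IAO basis.

Now keep your eye on C5-S4 and C9-S4: 25% of the way along the stretch of the path in which the bonds change the electronic energy at B3LYP-D3(BJ)/def2-SVP in the gas phase lies 15.0 kcal/mol above the minimum at the reactant end of the path; C5-S4 measures 1.90 Å (bond order 0.67), C9-S4 measures 2.22 Å (0.48).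

Where does the transition state lie? 52% of the stretch of the path in which the bonds change lies before the transition state.

How high is that summit? The calculation gives a barrier of 21.4 kcal/mol above the minimum at the reactant end of the path, in electronic energy at B3LYP-D3(BJ)/def2-SVP in the gas phase. Beside it stands a barrier of 37.8 kcal/mol above the minimum at the reactant end of the path, in electronic energy at ωB97M-V/def2-TZVP//B3LYP-D3(BJ)/def2-SVP in the gas phase.

Is this transition state early or late? Early or late is judged here by the bond orders: on average the two breaking bonds have come 61% of their way at the transition state (early under 40%, late over 60%), which makes it late; the place on the way, in per cent of the stretch, is a second measure. The path has a single stage.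

And do the two bonds to S4 change together, or one after the other? Along the path C5-S4 lags behind C9-S4. Taking each bond in turn, C9-S4 is half changed at 36% of the stretch of the path in which the bonds change, and C5-S4 is half changed at 52% of that stretch.

Return once more to C5 and C9, the two carbons parting from S4: 75% of the way along the stretch of the path in which the bonds change the electronic energy at B3LYP-D3(BJ)/def2-SVP in the gas phase lies 18.3 kcal/mol above the minimum at the reactant end of the path; C5-S4 measures 2.47 Å (bond order 0.18), C9-S4 measures 2.74 Å (0.07).

From the point at 75% of that stretch the energy has 5.2 kcal/mol yet to fall to the minimum at the product end of the path. Overall the step has a reaction energy of 13.1 kcal/mol between the minima at the two ends of the path, in electronic energy at B3LYP-D3(BJ)/def2-SVP in the gas phase. This step's reaction energy is better taken from ωB97M-V/def2-TZVP, which on the same geometries gives +22.8 kcal/mol.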